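`CO[c:6]1[n:4][nH:2]c[cH:9]1`

Two bonds carry this step, and I name them at once. C9-H9 breaks. C6-H9 forms. I start from `CO[c:6]1[n:4][nH:2]c[cH:9]1` and I have to arrive at `CO[C@H:6]1[N-:4][NH:2]C=[C+:9]1`.

I read the ring. It has five members. C6 bears the methoxy group and is bonded to N4 and to C9. N4 is bonded to N2, and N2 carries its own hydrogen. C9 carries H9. C6 and C9 are direct neighbours, so H9 moves from one ring carbon to the adjacent one. The reacting atoms are H9, C9 and C6, and they close a ring of three atoms at the transition state.

Now the product as drawn. C6 has four single bonds: to the methoxy oxygen, to the former H9, to N4 and to C9. N4 carries a formal negative charge. C9 carries a formal positive charge and has no hydrogen. N2 keeps its hydrogen.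

I write down my questions. How high is the energy at the top? Where on the path does the transition state lie? Does H9 let go of C9 and take hold of C6 in one stage or in several? How do the two bonds to H9 stand against each other at the top?

I need conventions. For the energies, barriers are counted from the minimum at the reactant end of the path; unless something else is named they are given in electronic energy, in the gas phase, at B3LYP-D3(BJ)/def2-SVP. For the bonding, the bond orders are of Wiberg's kind, in the IAO basis and the charges are IAO charges.

I walk the path from the reactant end. I look at H9 between its two carbons. I want its distance to C9, its distance to C6, and the energy there. The calculation gives that at 25% of the stretch of the path in which the bonds change the electronic energy at B3LYP-D3(BJ)/def2-SVP in the gas phase is 72.8 kcal/mol above the minimum at the reactant end of the path, with C6-H9 at 1.54 Å (bond order 0.14), C9-H9 at 1.18 Å (0.75).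

I move on toward the product end. The thing to watch stays the same: the two distances from H9 and the two bond orders. I ask where each bond passes the middle of its own change. By the calculation, C9-H9 reaches half of its change at 47% of the stretch of the path in which the bonds change, and C6-H9 reaches half of its change at 52% of that stretch.

Now the number of stages. The calculation finds that along the path the bonds change in one stage.

Next, the place of the top. According to the calculation, the transition state comes at 84% of the stretch of the path in which the bonds change. On its position, judged by how far the bond changes have come, the transition state is late.

I look at the molecule at that point, again at H9 and its two carbons. The calculation gives that at 84% of the stretch of the path in which the bonds change the electronic energy at B3LYP-D3(BJ)/def2-SVP in the gas phase is 94.7 kcal/mol above the minimum at the reactant end of the path, with C6-H9 at 1.17 Å (bond order 0.70), C9-H9 at 1.69 Å (0.16).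

How do the two bonds compare there? In the calculation, C9-H9 and C6-H9 are about equally far along at the transition state.

That leaves the height. The calculation gives a 94.7 kcal/mol barrier in electronic energy above the minimum at the reactant end of the path at B3LYP-D3(BJ)/def2-SVP in the gas phase. On the same geometry, the second calculation gives a 92.5 kcal/mol barrier in electronic energy above the minimum at the reactant end of the path at ωB97M-V/def2-TZVP//B3LYP-D3(BJ)/def2-SVP in the gas phase.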